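Which groups stand on the reacting atoms of `C[N+:5](=[CH2:7])[N-:1]C(=O)C(F)(F)F.c1cc([C:8]#[CH:3])co1>>C[N:5]1[CH2:7][CH:3]=[C:8](c2ccoc2)[N:1]1C(=O)C(F)(F)F`? N1 carries a trifluoroacetyl group and a formal negative charge. Its neighbour N5 carries a methyl group and a formal positive charge, and it is double-bonded to C7, a methylene end. In the other molecule, C8 carries a furan ring, attached through a ring carbon that has no bond to the ring oxygen, and C3, the other alkyne carbon, carries one hydrogen.

As drawn, from left to right, this step is a 1,3-dipolar cycloaddition of an azomethine imine to an alkyne.

What are the molecules on the left? The azomethine imine `[CH2:7]=[N+:5](C)[N-:1]C(=O)C(F)(F)F` is a chain of C7, N5 and N1 with the two formal charges on its nitrogens. The alkyne `C#Cc1ccoc1` is a furan with a carbon-carbon triple bond as its side chain.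

What stands on the right? A single molecule, `C[N:5]1[CH2:7][CH:3]=[C:8](c2ccoc2)[N:1]1C(=O)C(F)(F)F`, carries no formal charges. Its five-membered ring is made up of N1, N5, C7, C3 and C8, with the two nitrogens adjacent.

Which bonds are new? C7-C3 forms, joining the methylene end to the hydrogen-bearing alkyne carbon. N1-C8 forms, joining the acylated nitrogen to the furan-bearing alkyne carbon.

Which bonds are gone? No pair of atoms bonded on the left is unbonded on the right. C7-N5 drops to a single bond. C3-C8, a triple bond on the left, is a double bond on the right.

Reaction energies are differences between the separate, relaxed molecules of the two sides; one set of geometries, optimised at B3LYP-D3(BJ)/def2-SVP, serves both levels; all energies are electronic energies in the gas phase.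

The reaction energy of this step is -54.6 kcal/mol at M06-2X/def2-TZVP, -58.0 kcal/mol at ωB97M-V/def2-TZVP: the reaction energy shifts by -3.4 kcal/mol.

Within the class, over 448 counted steps, the shift has a median of -3.5 kcal/mol, eight of ten from -4.1 kcal/mol to -2.6 kcal/mol; this step, one of those counted, lies inside that span.

On a further step of the class, the class's rule gives that step's reaction energy at ωB97M-V/def2-TZVP as the one at M06-2X/def2-TZVP less 3.5 kcal/mol, allowing 0.9 kcal/mol (how far that span reaches from its median); the margin is on the shift between the two levels alone, not on how accurate either level is.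

On this step: -54.6 kcal/mol less 3.5 kcal/mol gives -58.1 kcal/mol; the calculation at ωB97M-V/def2-TZVP has -58.0 kcal/mol, a gap of 0.1 kcal/mol, inside the margin; without the median shift the two values lie 3.4 kcal/mol apart.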